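Problem as set: `CC1(C)[CH:9]2[C:3](C)(N)[C:8]12[NH2:4]>>CC(C)(/[CH:9]=[C:3](/C)N)[C-:8]=[NH2+:4]`. How high is the barrier of this step, and how long are the two breaking bonds, C8-C3 and C8-C9, at the transition state? Convention for the answer: what follows is electronic energy at B3LYP-D3/TZVP in the gas phase wherever nothing else is named, with each barrier counted from the reactant as the data set optimised it on its own. The RGD1 data set reports no path followed from this saddle point at a DFT level; it assigned the saddle point to this reaction with a trained classifier; the energies, at B3LYP-D3/TZVP, are the set's own, and the bond orders and charges are ours, at B3LYP-D3(BJ)/def2-SVP on the set's geometries.

Solution, from the drawings. The reactant `CC1(C)[CH:9]2[C:3](C)(N)[C:8]21[NH2:4]` is a bicyclic made of two fused three-membered rings. C8 carries the amino nitrogen N4 and is bonded to three ring carbons: C3, C9 and the carbon with the two methyl groups. C3 carries a methyl group and the second amino group. In the product `C/[C:3](N)=[CH:9]/C(C)(C)[C-:8]=[NH2+:4]` there is no ring at all. C8-C3 breaks and C8-C9 breaks. In the product C8 keeps two neighbours, the dimethyl carbon and N4, and it is drawn with a formal negative charge next to a positively charged nitrogen. C3-C9 rises to a double bond, and C8-N4 rises to a double bond as drawn. The reacting carbons C8, C3 and C9 make up a ring of three atoms, so one carbon lets go of the other two members of its own small ring.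

What to ask: how much does it cost, and how are the two breaking bonds stretched at the saddle point?

On the cost, the forecaster reasoned that opening the bicyclic skeleton should cheapen the loss of two bonds at one carbon. It reasoned that the lone pair on N4 should help C8 as the empty orbital develops there, and that the substituents on C3 should help the new double bond. The forecaster argued that two carbon-carbon bonds are given up for one new pi bond, so the barrier was expected to remain high.

For this case the calculation gives a 20.5 kcal/mol barrier in electronic energy at B3LYP-D3/TZVP in the gas phase (above the reactant as the data set optimised it on its own). On the barrier: the blind forecast of 33.0 kcal/mol for the barrier in electronic energy at B3LYP-D3/TZVP in the gas phase (above the reactant as the data set optimised it on its own) came out 12.5 kcal/mol too high. Across the step the calculation gives a -5.6 kcal/mol reaction energy in electronic energy at B3LYP-D3/TZVP in the gas phase (between the molecules of the two sides, each as the data set optimised it on its own). For the way back it gives a reverse barrier in electronic energy at B3LYP-D3/TZVP in the gas phase (above the product as the data set optimised it on its own) that comes to 26.1 kcal/mol.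

On the geometry, the forecaster pictured an uneven saddle point in which C8 would tilt away from one partner. It expected C8-C3 to be the longer of the two. The forecaster thought the central C8-C9 bond, long and weak to begin with, should be stretched less.

The calculated saddle point has C8-C3 at 2.05 Å and C8-C9 at 1.88 Å at the transition state. On the peripheral bond: the forecast of 2.30 Å for C8-C3 came out 0.25 Å too long. On the central bond: the forecast of 2.05 Å for C8-C9 came out 0.17 Å too long.

A look at the electrons, for my own later checking; the charges are IAO charges and the bond orders are of Wiberg's kind, in the IAO basis, at B3LYP-D3(BJ)/def2-SVP on the data set's geometries. The two breaking bonds show a bond order of 0.41 for C8-C3 at the transition state and a bond order of 0.48 for C8-C9. As shares of each bond's own change: C8-C3 has made 58% of its change in bond order, and C8-C9 has made 42% of its change in bond order. The two bonds that take up the electrons show a bond order of 1.29 for C8-N4 and a bond order of 1.30 for C3-C9. On where this places the transition state: the saddle point is central.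

The answer: a barrier of 20.5 kcal/mol in electronic energy at B3LYP-D3/TZVP in the gas phase (above the reactant as the data set optimised it on its own); C8-C3 at 2.05 Å and C8-C9 at 1.88 Å at the transition state.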